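Start with what hangs on the ring. The starting material, `O=[N+]([O-])[C@H:7]1[CH:6]=[N:8][CH2:3]1`, carries one substituent, a nitro group, and it sits on C7, the saturated ring carbon that also holds one hydrogen. With labels, the same molecule is `O=[N+]([O-])[C@H:7]1[CH:6]=[N:8][CH2:3]1`. The ring has four atoms: C7, C6, N8 and C3. C7 is joined to C6 on one side and to C3 on the other, so the nitro group sits directly on a reacting carbon and has a reacting atom on each side of that carbon. C6 holds one hydrogen and shares the ring's double bond with N8. N8 carries neither a hydrogen nor a group. C3 is a methylene carbon, with two hydrogens, and it links N8 back to C7. The nitro nitrogen is drawn with a plus charge and one of its oxygens with a minus charge, so the molecule as a whole is neutral. C7 has four different partners and is the one stereocentre, drawn with a defined configuration.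

The reaction as drawn is `O=[N+]([O-])[C@H:7]1[CH:6]=[N:8][CH2:3]1>>O=[N+]([O-])/[CH:7]=[CH:6]/[N:8]=[CH2:3]`. C7-C3 breaks, and the ring opens. In the same step, C7-C6 rises to a double bond, N8-C3 rises to a double bond, and C6-N8 drops to a single bond. Nothing is added or lost, so the two ends are isomers.

The product, `[CH2:3]=[N:8]/[CH:6]=[CH:7]/[N+](=O)[O-]`, is an open chain that runs C7, C6, N8, C3. The nitro group stays on C7, now a chain end, and C7 keeps its hydrogen. C6 keeps its hydrogen, and N8 stays bare in the middle of the chain. C3 keeps both hydrogens and becomes the methylene end. The stereocentre is gone, and the new carbon-carbon double bond is drawn trans, with the nitro group and N8 on opposite sides.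

For this reaction's class there is a card, counted over 34 reactions that we computed ourselves; as drawn, each is a four-electron ring opening of a 1-azetine, and each has a path that joins its two ends; all of them are computed here along the path that forms the new stereogenic double bond in the (E) form, and start from a 2-phenyl-1-azetine with a group at position 4 or a 1-azetine with a group at position 3. Energies are electronic energies at ωB97M-V/def2-TZVP//B3LYP-D3(BJ)/def2-SVP in the gas phase; a barrier counts from the minimum at the reactant end of the path. Eight of ten barriers of the card lie between 27.8 kcal/mol and 36.4 kcal/mol; the median is 33.6 kcal/mol. As an estimate for a member left out, the median of the others has a mean absolute error of 2.9 kcal/mol; for 41% of the members it lies within two kcal/mol. For this reaction the estimate, the median of the other members, is 33.8 kcal/mol. The barrier from the calculation itself is 32.3 kcal/mol. This barrier lies inside the span in which eight of ten of the card's barriers lie. The estimate missed by 1.5 kcal/mol, too high; that is smaller than the card's mean error of 2.9 kcal/mol. At the saddle point, C7-C3: between 2.08 Å and 2.12 Å in eight of ten of the card's reactions, 2.10 Å by the card's estimate, 2.09 Å in the calculation. By how far its bonds have changed, this is a central transition state.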